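At the transition state of this step, which of the two new bonds is the shorter? The step as drawn is `C([C@H]1[C@H]2[C@@H](CC1=O)C[C@H]([C@@H]2C[CH:5]=[CH2:3])O)C=C.[N+:2]([O-:6])#[C:8]C1CCCCC1>>[C@H]1([C@H]2[C@H](CC=C)C(=O)C[C@H]2C[C@H]1O)C[C@H:5]1[O:6][N:2]=[C:8]([CH2:3]1)C1CCCCC1`. This is a cycloaddition of a nitrile oxide to a terminal alkene.

Read the drawing. The substrate holds two fused five-membered rings, with a ketone, a hydroxyl group and two terminal alkenes. C3 is the methylene end of the alkene that reacts. C5 bears the chain carbon attached to the ring carbon next to the hydroxyl-bearing carbon. The other alkene stands on the ring carbon next to the ketone and is unchanged in the product. In the cyclohexyl nitrile oxide, C8 carries the cyclohexyl ring and is triple-bonded to N2, which has a formal positive charge and is bonded to O6, with its formal negative charge. Two bonds form, C3-C8 and C5-O6, while C3-C5 drops to a single bond and C8-N2 drops to a double bond. The product has a new five-membered ring. Energies and structures come from a neural network potential, OrbMol v2. The potential imitates ωB97M-V/def2-TZVPD. A small network trained on related steps at the potential's target DFT level corrected geometries and energies alike.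

How close are the reacting atoms? The saddle point shows C3-C8 of length 2.11 Å and C5-O6 at 2.39 Å. For scale, the finished ring has C3-C8 measuring 1.50 Å at the path's end and C5-O6 at 1.45 Å at the path's product end.

On bonding and charge, GFN2-xTB provided the Wiberg bond orders and the charges. How much of each new bond exists at the saddle point? The structure carries a bond order of 0.29 for C3-C8 at the saddle point and a bond order of 0.17 for C5-O6. And the bonds that the reactants bring along? The same structure has a bond order of 1.68 for C3-C5 at the saddle point, a bond order of 2.09 for C8-N2 and a bond order of 1.32 for N2-O6. Which partner gives up charge? The substrate has given up electron density at the saddle point, and the cyclohexyl nitrile oxide has taken up electron density at the saddle point.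

How high is the climb, and where does the step end? For the energies, barriers count from the complex of both partners, as gas-phase electronic energy. In the calculation, the climb is a 21.8 kcal/mol barrier. For the whole step, the computation gives a reaction energy that comes to -40.4 kcal/mol, from start to end of the path. A single arrangement and conformer of the partners was followed, and a lower one may exist. A hydrogen bond that is not drawn joins a hydroxyl hydrogen to O6 at all three points.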